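I take the drawing as it stands: `C[C:7]([O:6][C@@H:1](c1cccc([N+](=O)[O-])c1)[CH:5]=[CH2:8])=[NH:4]>>C[C:7](=[O:6])[NH:4][CH2:8]/[CH:5]=[CH:1]\c1cccc([N+](=O)[O-])c1`. C1 carries the benzene ring with its nitro group, and it also carries O6 and C5. C5 is double-bonded to the end carbon C8. On the far side of O6 sits C7, with a methyl group and a double bond to N4. N4 bears one hydrogen. In the product N4 is bonded to C8, and O6 has left C1. So N4-C8 forms and O6-C1 breaks. C7-O6 rises to a double bond and C1-C5 rises to a double bond. N4-C7 drops to a single bond and C5-C8 drops to a single bond. The step drawn here, read from left to right, is a [3,3]-sigmatropic rearrangement of an allylic imidate to an amide (the Overman type).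

The saddle point and the minima on both sides were optimised at B3LYP-D3(BJ)/def2-SVP. At the saddle point the reacting atoms form a ring of six atoms, a chair. Two questions are open. How high is the barrier at that level? How far does the number differ from level to level? Every other level I take up is a single point on those optimised structures.

I start at the level of the optimisation. What follows is electronic energy at B3LYP-D3(BJ)/def2-SVP in the gas phase, with each barrier counted from the reactant at its lowest located minimum, wherever nothing else is named. The calculation gives a barrier that comes to 36.3 kcal/mol in electronic energy above the reactant at its lowest located minimum at B3LYP-D3(BJ)/def2-SVP in the gas phase. For the whole step I note a reaction energy of -20.2 kcal/mol in electronic energy between the reactant and the product, each at its lowest located minimum at B3LYP-D3(BJ)/def2-SVP in the gas phase.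

Now I swap the basis set alone and go to B3LYP-D3(BJ)/6-31G(d). This single point yields a barrier that comes to 34.6 kcal/mol in electronic energy above the reactant at its lowest located minimum at B3LYP-D3(BJ)/6-31G(d)//B3LYP-D3(BJ)/def2-SVP in the gas phase. The whole step comes out with a reaction energy of -18.7 kcal/mol in electronic energy between the reactant and the product, each at its lowest located minimum at B3LYP-D3(BJ)/6-31G(d)//B3LYP-D3(BJ)/def2-SVP in the gas phase. What is the shift? From B3LYP-D3(BJ)/def2-SVP to B3LYP-D3(BJ)/6-31G(d)//B3LYP-D3(BJ)/def2-SVP the barrier, counted from the reactant at its lowest located minimum, falls by 1.7 kcal/mol; both barriers are in electronic energy in the gas phase.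

Next I keep that basis set and take M06-2X/6-31G(d). I get a barrier that comes to 43.5 kcal/mol in electronic energy above the reactant at its lowest located minimum at M06-2X/6-31G(d)//B3LYP-D3(BJ)/def2-SVP in the gas phase. The whole step carries a reaction energy of -15.9 kcal/mol in electronic energy between the reactant and the product, each at its lowest located minimum at M06-2X/6-31G(d)//B3LYP-D3(BJ)/def2-SVP in the gas phase. And the shift here? From B3LYP-D3(BJ)/def2-SVP to M06-2X/6-31G(d)//B3LYP-D3(BJ)/def2-SVP the barrier, counted from the reactant at its lowest located minimum, rises by 7.2 kcal/mol; both barriers are in electronic energy in the gas phase.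

I move on to ωB97X-D/def2-SVP, on the basis set of the optimisation. This single point yields a barrier that comes to 43.3 kcal/mol in electronic energy above the reactant at its lowest located minimum at ωB97X-D/def2-SVP//B3LYP-D3(BJ)/def2-SVP in the gas phase. For the whole step I write down a reaction energy of -20.7 kcal/mol in electronic energy between the reactant and the product, each at its lowest located minimum at ωB97X-D/def2-SVP//B3LYP-D3(BJ)/def2-SVP in the gas phase. How large is the shift? From B3LYP-D3(BJ)/def2-SVP to ωB97X-D/def2-SVP//B3LYP-D3(BJ)/def2-SVP the barrier, counted from the reactant at its lowest located minimum, rises by 7.0 kcal/mol; both barriers are in electronic energy in the gas phase.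

I stay with that name and take the triple-zeta basis set, ωB97X-D/def2-TZVP. Now I have a barrier that comes to 42.2 kcal/mol in electronic energy above the reactant at its lowest located minimum at ωB97X-D/def2-TZVP//B3LYP-D3(BJ)/def2-SVP in the gas phase. The whole step shows a reaction energy of -18.5 kcal/mol in electronic energy between the reactant and the product, each at its lowest located minimum at ωB97X-D/def2-TZVP//B3LYP-D3(BJ)/def2-SVP in the gas phase. The shift comes next. From B3LYP-D3(BJ)/def2-SVP to ωB97X-D/def2-TZVP//B3LYP-D3(BJ)/def2-SVP the barrier, counted from the reactant at its lowest located minimum, rises by 5.9 kcal/mol; both barriers are in electronic energy in the gas phase.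

One level remains, ωB97M-V/def2-TZVP. I note a barrier that comes to 42.3 kcal/mol in electronic energy above the reactant at its lowest located minimum at ωB97M-V/def2-TZVP//B3LYP-D3(BJ)/def2-SVP in the gas phase. The whole step ends with a reaction energy of -15.8 kcal/mol in electronic energy between the reactant and the product, each at its lowest located minimum at ωB97M-V/def2-TZVP//B3LYP-D3(BJ)/def2-SVP in the gas phase. And the last shift? From B3LYP-D3(BJ)/def2-SVP to ωB97M-V/def2-TZVP//B3LYP-D3(BJ)/def2-SVP the barrier, counted from the reactant at its lowest located minimum, rises by 6.0 kcal/mol; both barriers are in electronic energy in the gas phase.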